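`C/[C:1]([CH3:5])=[C:2](C)/[CH:7]=[N:6]/c1ccco1`

Let us begin with what sits around the atoms that matter. C1 carries two methyl groups, and one of them is C5 with H5 on it. C2 carries a methyl group of its own and is joined to C7, which bears one hydrogen and is double-bonded to N6; N6 in turn carries the furan ring. We write the whole step as `C/[C:1]([CH3:5])=[C:2](C)/[CH:7]=[N:6]/c1ccco1>>C[C:1](=[CH2:5])/[C:2](C)=[CH:7]\[NH:6]c1ccco1`.

So H5 leaves C5 and ends on N6: H5-N6 forms and H5-C5 breaks. The chain between them shifts its double bonds as drawn: C1-C5 rises to a double bond and C2-C7 rises to a double bond, while C1-C2 drops to a single bond and C7-N6 drops to a single bond. The other methyl group on C1, the methyl group on C2 and the furan ring stay where they are. The step drawn here, read from left to right, is a [1,5] sigmatropic shift of hydrogen from a methyl group, cis to the imine carbon and facing the lone pair of nitrogen, to the nitrogen of a 1-azadiene, giving a dienamine.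

Let us hear what a forecaster would say from the structures alone. The forecaster reasoned that the shift would be concerted and would pass through no intermediate, which would leave one stage and one saddle point. The forecaster reasoned that the transfer would be symmetric in character, so the breaking of H5-C5 and the forming of H5-N6 should go together. The forecaster judged that the change from imine to enamine with a conjugated diene should be roughly thermoneutral, so the transition state should lie near the middle of the path. The forecaster expected the barrier to come from sharing the hydrogen between two heavy atoms, and it thought the nitrogen end would give some relief.

Now we turn to the calculation. Unless the sentence names something else, read every energy as electronic energy at B3LYP-D3(BJ)/def2-SVP in the gas phase and every barrier as measured from the minimum at the reactant end of the path. Bond orders are Wiberg bond orders in the IAO basis.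

We put our finger on H5, between C5 and N6: 7% into the stretch of the path in which the bonds change, the electronic energy at B3LYP-D3(BJ)/def2-SVP in the gas phase stands at 10.4 kcal/mol above the minimum at the reactant end of the path; H5-N6 is 1.85 Å long (bond order 0.06), H5-C5 is 1.10 Å long (0.87).

Where does the transition state lie? The transition state lies at 45% of the stretch of the path in which the bonds change. The blind forecast that the transition state would be central holds: at the transition state the two forming and breaking bonds stand, on average, at 53% of their change in bond order; under 40% counts as early and over 60% as late, so it is central; the per cent of the stretch measures something else, the place on the way.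

Do H5-C5 and H5-N6 change together or one after the other? The blind forecast that the two bonds would change together along the path is left without a verdict here. At the transition state, H5-C5 and H5-N6 are about equally far along. Turning to the shape of the path, the blind forecast that the path would run in one stage holds: the path has a single stage.

How high is the climb? One answer is a 29.0 kcal/mol barrier at ωB97M-V/def2-TZVP//B3LYP-D3(BJ)/def2-SVP in the gas phase, in electronic energy, above the minimum at the reactant end of the path. The path's own answer is a 26.2 kcal/mol barrier at B3LYP-D3(BJ)/def2-SVP in the gas phase, in electronic energy, above the minimum at the reactant end of the path. The blind forecast of 33.0 kcal/mol for the barrier in electronic energy above the minimum at the reactant end of the path at B3LYP-D3(BJ)/def2-SVP in the gas phase turned out 6.8 kcal/mol too high.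

We look at H5-N6 and H5-C5 once more: 48% into the stretch of the path in which the bonds change, the electronic energy at B3LYP-D3(BJ)/def2-SVP in the gas phase stands at 25.8 kcal/mol above the minimum at the reactant end of the path; H5-N6 is 1.26 Å long (bond order 0.51), H5-C5 is 1.45 Å long (0.37). The point at 48% of that stretch is not the path's end: its energy stands 20.6 kcal/mol above the minimum at the product end of the path. The calculation gives a 5.2 kcal/mol reaction energy at B3LYP-D3(BJ)/def2-SVP in the gas phase, in electronic energy, between the minima at the two ends of the path. At this level the step is more uphill than the forecaster's guess of a roughly thermoneutral change.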